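`Fc1ccc([C:5]#[CH:6])cc1.C[BH:7]C>>C[B:7](C)/[CH:6]=[CH:5]/c1ccc(F)cc1`

`FC(F)(F)[C:5]#[CH:6].C[BH:7]C>>C[B:7](C)/[CH:6]=[CH:5]/C(F)(F)F`

The two reactions shown share their class: either one, taken from left to right as drawn, is a hydroboration of an alkyne by a free monomeric borane, boron and hydrogen adding to one side over four centres.

The same borane stands on the left-hand side of both reactions, with B7 carrying two methyl groups and H7. Beside it stands a terminal alkyne, its triple bond joining C5 to C6, and C6 bearing a hydrogen. On the right-hand side of each reaction stands one molecule, an alkene with B7 and its two methyl groups on C6. That right-hand side has two bonds absent from the left-hand side, C6-B7 and C5-H7. B7-H7 is gone, and the link between C5 and C6, triple on the left, is drawn double on the right. The one group changed from member to member is the group on C5: a 4-fluorophenyl ring, bonded through a ring carbon, in the 4-fluorophenyl member, and a trifluoromethyl group, bonded through its carbon, in the trifluoromethyl member. On both sides of each reaction this group sits directly on C5, an atom whose bonds change, and next to C6. In the trifluoromethyl member the three fluorine atoms stand on the carbon bonded to C5; in the 4-fluorophenyl member the one fluorine stands on the ring position opposite the carbon bonded to C5.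

Reaction energies are ranked with their signs, the more negative being the lower, and not ranked at 1.0 kcal/mol or less apart; the reaction energies compared are electronic ones, for the gas phase; right-hand side less left-hand side, taken between the separate, relaxed molecules of the two sides: that is either member's reaction energy; the four numbers rest on the structures optimised at B3LYP-D3(BJ)/def2-SVP. At B3LYP-D3(BJ)/def2-SVP, -55.8 kcal/mol is computed as the reaction energy of the 4-fluorophenyl member, -61.6 kcal/mol as that of the trifluoromethyl member, so that the trifluoromethyl member lies 5.8 kcal/mol lower. The 4-fluorophenyl member has a reaction energy of -51.4 kcal/mol at B3LYP-D3(BJ)/def2-TZVP, the trifluoromethyl member one of -57.6 kcal/mol, so that the trifluoromethyl member lies 6.2 kcal/mol lower. The difference, the trifluoromethyl member's reaction energy less the 4-fluorophenyl member's, is itself a reaction energy: that of a formal exchange, the trifluoromethyl member's reaction run forwards and the 4-fluorophenyl member's run backwards. On going from B3LYP-D3(BJ)/def2-SVP to B3LYP-D3(BJ)/def2-TZVP the reaction energy of the 4-fluorophenyl member shifts by +4.4 kcal/mol, the one of the trifluoromethyl member by +4.0 kcal/mol; the difference reads -5.8 kcal/mol at B3LYP-D3(BJ)/def2-SVP and -6.2 kcal/mol at B3LYP-D3(BJ)/def2-TZVP and so changes by 0.4 kcal/mol. In this class, where 90 pairs of 68 reactions are counted, one reaction energy shifts by 4.6 kcal/mol and a pair's difference by 0.3 kcal/mol (median sizes); in eight pairs out of ten the difference changes by 0.5 kcal/mol at most; 57 pairs can be ranked at B3LYP-D3(BJ)/def2-SVP, and at B3LYP-D3(BJ)/def2-TZVP the ranking is unchanged in 56, reversed in none and lost, as too close, in 1; this pair was itself counted for the class. If a further pair from the class is to be judged, no correction is applied: the difference at B3LYP-D3(BJ)/def2-SVP is taken over at B3LYP-D3(BJ)/def2-TZVP, and eight times out of ten that misses by 0.5 kcal/mol or less; of the 57 ranked pairs the ranking survives in 56; for a single reaction energy the median shift is 4.6 kcal/mol: at least twice a difference's 0.3 kcal/mol; what is measured is the change of level, not the error of either level. Held against that rule, this pair's difference changes by 0.4 kcal/mol, within the rule's 0.5 kcal/mol; the trifluoromethyl member stays the lower member, at B3LYP-D3(BJ)/def2-SVP and at B3LYP-D3(BJ)/def2-TZVP.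

How often such an estimate holds was counted on some computed cases of the class; for further cases it may hold less often.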